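`CC(=O)[C:1]#[N+:2][S-:6].C[C:3](c1c(F)c(F)c(F)c(F)c1F)=[O:8]`

Two bonds have to be made, C1-C3 and S6-O8, and no bond is drawn as breaking; let us put the whole step on the board: `CC(=O)[C:1]#[N+:2][S-:6].C[C:3](c1c(F)c(F)c(F)c(F)c1F)=[O:8]>>CC(=O)[C:1]1=[N:2][S:6][O:8][C@@:3]1(C)c1c(F)c(F)c(F)c(F)c1F`. As drawn, from left to right, this step is a 1,3-dipolar cycloaddition of a nitrile sulfide to a carbonyl group. This way round is one of two ways in which these two partners could add; calculation alone does not settle which way such partners take in an experiment.

Let us take the left side apart, unhurried. In `CC(=O)[C:1]#[N+:2][S-:6]` the chain runs from the acetyl group through C1 to N2 and on to S6. C1 and N2 are joined by a triple bond, N2 carries a formal plus charge and S6 a formal minus charge. In `C[C:3](c1c(F)c(F)c(F)c(F)c1F)=[O:8]` we find C3 bearing a methyl group and a pentafluorophenyl ring, and joined to O8 by a double bond. Reading the drawing, the two ends of the chain take up the two atoms of the carbonyl group: C1 meets C3, and S6 meets O8.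

Now the right side, `CC(=O)[C:1]1=[N:2][S:6][O:8][C@@:3]1(C)c1c(F)c(F)c(F)c(F)c1F`. The product as drawn has a five-membered ring. Going round it we read C1, N2, S6, O8, C3 and back to C1. C3-O8 drops to a single bond, C1-N2 is drawn double where it was drawn triple, and the formal charges on N2 and S6 are gone. The acetyl group stays on C1, and C3 now carries four different groups: the methyl group, the pentafluorophenyl ring, O8 and C1.

Three things are open for us: the place of the transition state, its height, and the energy between the two ends of the path. Two conventions hold from here on. Charges are IAO charges and bond orders are Wiberg bond orders in the IAO basis. For the numbers, what follows is electronic energy at B3LYP-D3(BJ)/def2-SVP in the gas phase, with each barrier counted from the complex of the two partners, wherever nothing else is named.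

We keep our eyes on C1 and C3, and on S6 and O8. Once 26% of the stretch of the path in which the bonds change lies behind, the electronic energy at B3LYP-D3(BJ)/def2-SVP in the gas phase has come to 17.3 kcal/mol above the complex of the two partners; C1-C3 measures 2.29 Å (bond order 0.14), S6-O8 measures 2.57 Å (0.10).

Where does the transition state lie? The transition state lies at 50% of the stretch of the path in which the bonds change. How far have the two forming bonds come at that point? The two forming bonds have made 41% of their change in bond order at the transition state, on average: by that measure (under 40% early, over 60% late) it is central; where it lies on the way, in per cent of the stretch, is another measure. And how high does it stand? The calculation gives a barrier of 23.1 kcal/mol above the complex of the two partners, in electronic energy at B3LYP-D3(BJ)/def2-SVP in the gas phase. Beside it stands a barrier of 22.9 kcal/mol above the complex of the two partners, in electronic energy at ωB97M-V/def2-TZVP//B3LYP-D3(BJ)/def2-SVP in the gas phase. The path has a single stage.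

We stay with C1-C3 and S6-O8, the two new bonds of the ring. Once 97% of the stretch of the path in which the bonds change lies behind, the electronic energy at B3LYP-D3(BJ)/def2-SVP in the gas phase has come to 2.7 kcal/mol above the complex of the two partners; C1-C3 measures 1.57 Å (bond order 0.92), S6-O8 measures 1.95 Å (0.76). At 97% of that stretch the path is not yet at its end: the energy there lies 9.7 kcal/mol above the minimum at the product end of the path. The step comes out with a reaction energy that comes to -7.0 kcal/mol between the minima at the two ends of the path, in electronic energy at B3LYP-D3(BJ)/def2-SVP in the gas phase. This step's reaction energy is better taken from ωB97M-V/def2-TZVP, which on the same geometries gives -22.9 kcal/mol.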